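`C/[C:6](CC#N)=[S+:3]\[O-:5].C[C:7]#[C:2]Br>>C[C@@:6]1(CC#N)[S:3][O:5][C:7](C)=[C:2]1Br`

`C/[C:6](c1c(F)c(F)c(F)c(F)c1F)=[S+:3]\[O-:5].C[C:7]#[C:2]Br>>C[C@@:6]1(c2c(F)c(F)c(F)c(F)c2F)[S:3][O:5][C:7](C)=[C:2]1Br`

Taken from left to right as drawn, the one reaction is a 1,3-dipolar cycloaddition of a sulfine (a thiocarbonyl oxide) to an alkyne and so is the other.

The cyanomethyl member and the pentafluorophenyl member share the same bromoalkyne on the left-hand side, with bromine on C2 and a methyl group on C7 of the triple bond C2-C7. The other molecule on that side is, in each member, a sulfine with a methyl group on C6. In this sulfine C6 is doubly bonded to S3, and S3 is bonded to O5; the drawing places a formal positive charge on S3 and a formal negative charge on O5. The right-hand side of each reaction is one neutral molecule, a five-membered ring that runs C6, S3, O5, C7, C2 and back to C6. Two bonds are new on this side: C6-C2 joins the sulfine carbon to the bromine-bearing alkyne carbon, and O5-C7 joins the oxygen to the methyl-bearing alkyne carbon. No bond is broken outright. C6-S3 drops to a single bond, C2-C7 is a double bond inside the ring, and the formal charges on S3 and O5 are gone. The one group that is changed is the second substituent on C6: a cyanomethyl group, attached through its methylene carbon, in the cyanomethyl member, and a pentafluorophenyl group, attached through a ring carbon, in the pentafluorophenyl member. On the left-hand side this group sits directly on the doubly bonded C6, an atom whose bonds change; on the right-hand side it sits on that same atom, now a ring atom bonded to S3 and C2.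

A reaction energy is, for both members, the difference between the separate, relaxed molecules of the two sides, left-hand side subtracted from right-hand side; which member has the lower, that is the more negative, reaction energy is said only for differences above 1.0 kcal/mol; structures are not part of the comparison: reactants and products are the gas-phase ones in both media; what is compared throughout is the electronic reaction energy at B3LYP-D3(BJ)/def2-SVP. The cyanomethyl member's reaction energy in the gas phase amounts to -67.2 kcal/mol, the pentafluorophenyl member's to -62.4 kcal/mol; the difference comes to 4.8 kcal/mol, and the lower value belongs to the cyanomethyl member. Taken in a conductor-like polarizable continuum model of acetonitrile, the reaction energy is -62.7 kcal/mol in the cyanomethyl member's case and -58.7 kcal/mol in the pentafluorophenyl member's; the cyanomethyl member's reaction energy is the lower of the two, by 4.0 kcal/mol. Subtracting the cyanomethyl member's reaction energy from the pentafluorophenyl member's gives the energy of a formal exchange: the pentafluorophenyl member's reaction forwards, the cyanomethyl member's backwards. As the medium changes, the cyanomethyl member's reaction energy shifts by +4.5 kcal/mol, the pentafluorophenyl member's by +3.7 kcal/mol: the difference goes from +4.8 kcal/mol to +4.0 kcal/mol, a change of 0.8 kcal/mol. The count for this class covers 566 pairs built from 461 reactions: a reaction energy shifts by 4.7 kcal/mol in the median, a difference by 0.5 kcal/mol (sizes only); eight in ten differences change by 1.0 kcal/mol at most; a lower member is named in the gas phase in 435 pairs; in the conductor-like model of acetonitrile that member stays lower in 411, gives way in 1, and the call is too close in 23; this pair is part of that count. Given a further pair from this class, take the difference as it stands in the gas phase and use that value in the conductor-like model of acetonitrile: eight pairs out of ten stay within 1.0 kcal/mol; the ranking is kept in 411 of 435 ranked pairs; single reaction energies are shifted at least twice as much, 4.7 kcal/mol against 0.5 kcal/mol in the median; the counts compare one setting with the other and give no verdict on the continuum model. Held against that rule, this pair's difference changes by 0.8 kcal/mol, within the rule's 1.0 kcal/mol; the cyanomethyl member stays the lower member, in the gas phase and in the conductor-like model of acetonitrile.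

How often such an estimate holds was counted on some computed cases of the class; for further cases it may hold less often.

The def2-SVP basis is too small for the bonds of oxidised sulfur. B3LYP-D3(BJ)/def2-SVP puts the gas-phase reaction energies too low: on the same geometries ωB97M-V/def2-TZVP gives -57.3 kcal/mol for the cyanomethyl member and -53.6 kcal/mol for the pentafluorophenyl member.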